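How far apart do the two computed barriers of this step lie, and what should I allow for on a next step of its class?

Start with what sits at the reacting atoms in the reaction as drawn: `COC(=O)[c:8]1c(=O)o[cH:7][cH:9][cH:5]1.N#CC[CH:2]=[CH2:4]>>COC(=O)[C@:8]12C(=O)O[C@H:7]([CH:9]=[CH:5]1)[C@@H:2](CC#N)[CH2:4]2`.

As drawn, from left to right, this step is a Diels-Alder reaction of a 2-pyrone with an alkene.

In the pyrone `COC(=O)[c:8]1[cH:5][cH:9][cH:7]oc1=O`, C8 carries the methyl ester group and stands next to the carbonyl carbon of the ring. C7 carries one hydrogen and is bonded to the ring oxygen. Between these two ring carbons lie C5 and C9, each with one hydrogen, and the diene runs from C8 through C5 and C9 to C7. In the alkene `[CH2:4]=[CH:2]CC#N`, C4 is a methylene end with two hydrogens, while C2 carries one hydrogen and a methylene carbon bearing the cyano group.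

Two bonds form in this step. C8-C4 joins the ester-bearing ring carbon to the methylene end, and C7-C2 joins the oxygen-bearing ring carbon to the alkene carbon with the cyano-bearing side chain. C8-C5 and C9-C7 each drop to a single bond, C4-C2 drops to a single bond, and C5-C9 rises to a double bond.

New in the product `COC(=O)[C@@:8]12[CH:5]=[CH:9][C@@H:7](OC1=O)[C@@H:2](CC#N)[CH2:4]2` is a six-membered carbocycle of C8, C5, C9, C7, C2 and C4, bridged across C8 and C7 by the carbonyl carbon and oxygen of the lactone. C8 now has four carbon neighbours, and C7 bears the ring oxygen, its hydrogen, C9 and C2.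

Gas phase, electronic energies, barriers from the separated molecules; the geometries come from B3LYP-D3(BJ)/def2-SVP.

This step's barrier is 15.1 kcal/mol at B3LYP-D3(BJ)/def2-SVP and 19.4 kcal/mol at B3LYP-D3(BJ)/def2-TZVP: it moves by +4.3 kcal/mol.

Of its class 180 steps are computed alike: for them that move has a median of +4.8 kcal/mol, and eight of ten lie between +4.0 kcal/mol and +6.1 kcal/mol: this step lies inside that span.

Take the barrier at B3LYP-D3(BJ)/def2-SVP of a next step computed alike and add the median of its class; the barrier at B3LYP-D3(BJ)/def2-TZVP should lie within 1.3 kcal/mol of that: the sum lay that near in eight of ten or more of the steps counted.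

Taken as it is, this step's barrier at B3LYP-D3(BJ)/def2-SVP misses the one at B3LYP-D3(BJ)/def2-TZVP by 4.3 kcal/mol; the sum with the median, 19.9 kcal/mol, is 0.5 kcal/mol off, within the allowance.

This step is itself among the 180 steps counted.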